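Look at the two reactants as they are drawn, `[H]/N=C1\C[C:2](=O)[O:5]1` and `[H][H]`, and find the reacting atoms. C2 is a ring carbon that carries a carbonyl oxygen outside the ring. O5 is the ring oxygen next to it. On its other side O5 is bonded to the carbon that bears the imine group, and a methylene group closes the ring of four atoms. The second partner is dihydrogen, Ha joined to Hb.

What has to happen? Compare with the product, `[H]/N=C(\C[CH:2]=O)[OH:5]`. C2-Hb forms and O5-Ha forms. Ha-Hb breaks and C2-O5 breaks. The ring is opened, C2 ends as an aldehyde carbon, and O5 ends as a hydroxyl oxygen on the imine carbon. The reacting atoms form a ring of four atoms at the transition state.

What would you expect from the structures alone? A forecaster who saw no number reasoned that dihydrogen has a strong and nonpolar bond and that no catalyst is there to polarise it, so the barrier should be very high. It reasoned that the opening of the small ring and the carbonyl group on C2 should take something off that barrier. The forecaster thought that Ha-Hb would have to stretch and polarise before any new bond counted for much. It expected Hb to attach to C2 as the dihydrogen bond gives way. O5-Ha and the opening of C2-O5 were expected to come afterwards, because O5 should accept Ha well only once C2 has begun to turn tetrahedral. The forecaster concluded that the transition state would be late and product-like, and that the path would run in two stages through its one transition state.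

Now walk along the computed path with me. Two conventions come before anything else. For the energies, what follows is electronic energy at B3LYP-D3(BJ)/def2-SVP in the gas phase wherever nothing else is named, with each barrier counted from the complex of the two partners. For the bonds, the charges are IAO charges and the bond orders are of Wiberg's kind, in the IAO basis.

Where do the four reacting atoms stand on the reactant side of the path? Keep your eye on the ring bond and on the dihydrogen molecule: 24% into the stretch of the path in which the bonds change, the electronic energy at B3LYP-D3(BJ)/def2-SVP in the gas phase stands at 24.4 kcal/mol above the complex of the two partners; C2-Hb is 2.36 Å long (bond order 0.01), O5-Ha is 2.09 Å long (0.02), Ha-Hb is 0.76 Å long (0.95), C2-O5 is 1.76 Å long (0.64).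

How high is the top? The calculation gives a 53.4 kcal/mol barrier in electronic energy above the complex of the two partners at B3LYP-D3(BJ)/def2-SVP in the gas phase. On the same geometries the second method yields a 58.3 kcal/mol barrier in electronic energy above the complex of the two partners at ωB97M-V/def2-TZVP//B3LYP-D3(BJ)/def2-SVP in the gas phase. Set against this height, the blind forecast of 62.0 kcal/mol for the barrier in electronic energy above the complex of the two partners at B3LYP-D3(BJ)/def2-SVP in the gas phase came out 8.6 kcal/mol too high.

And where on the path does that top sit? The transition state lies at 69% of the stretch of the path in which the bonds change. The blind forecast that the transition state would be late does not hold: judged by how far the bond changes have come, the transition state is central.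

Next, go to the product end and look at the two bonds to hydrogen and at what remains between Ha and Hb: 97% into the stretch of the path in which the bonds change, the electronic energy at B3LYP-D3(BJ)/def2-SVP in the gas phase stands at 13.9 kcal/mol above the complex of the two partners; C2-Hb is 1.18 Å long (bond order 0.82), O5-Ha is 0.97 Å long (0.76), Ha-Hb is 1.40 Å long (0.04), C2-O5 is 2.07 Å long (0.12).

Do the two new bonds keep pace with each other? In the calculation, along the path O5-Ha and C2-Hb change together. What about the ring bond? Here along the path C2-Hb lags behind C2-O5, and along the path O5-Ha lags behind C2-O5. So the forecast that C2-O5 would open after Hb attached to C2 does not hold.

Turning to the dihydrogen bond and the hydroxyl bond: the blind forecast that Ha-Hb would change before O5-Ha along the path stays open: the calculation does not settle it.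

As for the overall course of the path, the forecast that the path would run in two stages does not hold: the path has a single stage.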